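`Fc1cccc([C:7]#[N+:6][N-:4][C:8](c2ccccc2)=[O:9])c1`

The question is which bonds change between the labelled atoms of this step and what its barrier comes to. A meta-fluorophenyl group sits on C7 and an unsubstituted phenyl group sits on C8 in the step as drawn: `Fc1cccc([C:7]#[N+:6][N-:4][C:8](c2ccccc2)=[O:9])c1>>Fc1cccc(-[c:7]2[o:9][c:8](-c3ccccc3)[n:4][n:6]2)c1`. As drawn, from left to right, this step is a ring closure of an N-acyl nitrile imine to a 1,3,4-oxadiazole.

The reactant is one open chain whose reacting atoms run C7, N6, N4, C8, O9 in that order, and both ends of this stretch belong to the same molecule. C7 carries its aryl group and a triple bond to N6. N6 bears a positive formal charge and N4 a negative one. C8, O9 and the phenyl group make up a benzoyl group on N4, with a double bond between C8 and O9. Neither C7 nor C8 carries a hydrogen. Both sides of the arrow hold the same atoms: no hydrogen moves and nothing leaves.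

The one new connection is C7-O9, which forms between the two ends of the chain. Written with localised bonds, C7-N6 drops from a triple to a double bond. N4-C8 rises to a double bond. C8-O9 drops to a single bond.

New in the product is a neutral five-membered ring of one oxygen, two nitrogens and two carbons. O9 now bridges C7 and C8, each of these carbons bears its aryl group as a ring substituent, and both formal charges are gone.

On geometries from B3LYP-D3(BJ)/def2-SVP throughout: electronic energies in the gas phase, with barriers from the reactant at its lowest located minimum. This step's barrier reads 7.7 kcal/mol at B3LYP/def2-SVP and 6.5 kcal/mol at B3LYP-D3(BJ)/def2-SVP, a move by -1.2 kcal/mol. Over 49 steps of the class, computed alike, that change has a median of -1.2 kcal/mol; its middle eight tenths run from -1.3 kcal/mol to -0.9 kcal/mol: this step lies inside that span. What to allow for on a next step of this class computed alike: 0.3 kcal/mol around the barrier at B3LYP/def2-SVP with the class's median added, as in eight of ten or more of these steps. For this step too the sum came within the allowance: 6.5 kcal/mol, 0.0 kcal/mol from its barrier at B3LYP-D3(BJ)/def2-SVP; taken as it is, the barrier at B3LYP/def2-SVP misses that at B3LYP-D3(BJ)/def2-SVP by 1.2 kcal/mol; this step is itself among the 49 steps counted.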